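`N[c:7]1[cH:9][cH:5][n:3]([CH3:2])[cH:10]1`

Student: What does an amino group on C7 do to the barrier of this hydrogen shift in a methylated five-membered nitrogen ring?

Tutor: Start with the drawings. The amino member goes as `N[c:7]1[cH:9][cH:5][n:3]([CH3:2])[cH:10]1>>N[C:7]1=[CH:9][CH2:5][N+:3]([CH2-:2])=[CH:10]1`, and the hydrogen member as `[CH3:2][n:3]1[cH:5][cH:9][cH:7][cH:10]1>>[CH2:5]1[CH:9]=[CH:7][CH:10]=[N+:3]1[CH2-:2]`. In both, H2 sits on the methyl carbon C2, which hangs on the ring nitrogen N3. The bond C2-H2 breaks and the bond C5-H2 forms, where C5 is the ring carbon next to N3. The product is drawn with a negative formal charge on C2 and a positive one on N3. Now find the varied position. C7 is joined to C9 and to C10, and C9 is the neighbour of C5. The amino group therefore stands two bonds away from the carbon that takes up H2, on an atom that neither receives nor gives up the hydrogen.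

What would one say from the drawings alone? The forecaster reasoned that H2 would travel much like a proton, with C5 acting as the base. It argued that anything feeding electron density into the ring carbons should ease the step. The forecaster thought the amino lone pair would push density toward C9 and C10 and reach C5 only indirectly. It expected the amino member to have the lower barrier, but with only a limited gap between the two.

Before any energy, a word on conventions: energies are given in electronic energy at ωB97M-V/def2-TZVP//B3LYP-D3(BJ)/def2-SVP in the gas phase, unless something else is named, and a barrier is counted from the minimum at the reactant end of the path. On the ordering of the two members, the blind forecast that the amino member would have the lower barrier holds: the barrier in electronic energy above the minimum at the reactant end of the path at ωB97M-V/def2-TZVP//B3LYP-D3(BJ)/def2-SVP in the gas phase for the amino member, 95.3 kcal/mol, is lower than that for the hydrogen member, 98.0 kcal/mol. The difference between them comes next: the barrier in electronic energy above the minimum at the reactant end of the path at ωB97M-V/def2-TZVP//B3LYP-D3(BJ)/def2-SVP in the gas phase of the amino member lies 2.7 kcal/mol below that of the hydrogen member. As to its size, the blind forecast of 2.0 kcal/mol for the gap by which the amino member would lie below the other, both barriers taken in electronic energy above the minimum at the reactant end of the path at ωB97M-V/def2-TZVP//B3LYP-D3(BJ)/def2-SVP in the gas phase, came out 0.7 kcal/mol too small, which counts as a hit.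

Now look at each saddle point. Four of the named atoms form a ring there. A further convention is needed: bond orders are Wiberg bond orders in the IAO basis, at B3LYP-D3(BJ)/def2-SVP. Taking the two bonds to H2 in the amino case, at the transition state of the amino member, C2-H2 and C5-H2 are about equally far along. With hydrogen on C7, C2-H2 and C5-H2 are about equally far along at the transition state of the hydrogen member. Setting the pair side by side, the two members are about the same in the mean share of their change in bond order that the two forming and breaking bonds have made, the share of its change in bond order that C5-H2 has made, the share of its change in bond order that C2-H2 has made and the synchronicity, all at the transition state. What remains is where the step ends: the reaction energy in electronic energy between the minima at the two ends of the path at ωB97M-V/def2-TZVP//B3LYP-D3(BJ)/def2-SVP in the gas phase for the amino member, 45.3 kcal/mol, is lower than that for the hydrogen member, 51.6 kcal/mol.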